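Which bonds of the bicyclic reactant are gone in the step `COC(=O)[C:6]1=[CH:3][C@H:4]2[C@@](C)(SC)C[C@@H:7]1[O:2][C:5]2=O>>COC(=O)[C:6]1=[CH:7]C[C@](C)(SC)[CH:4]=[CH:3]1.O=[C:5]=[O:2]`, which bonds are new, and what is each molecule on the two sides?

C7 bears one hydrogen and the oxygen O2, and it is bonded to C6, which carries the methyl ester group. C4 bears one hydrogen and the carbonyl carbon C5. One ring neighbour of C4 is the carbon that carries a methyl group and a methylthio group; the other is C3, which bears one hydrogen and is joined to C6 by a double bond. A methylene carbon links C7 to the carbon with the sulfur. The reactant `COC(=O)[C:6]1=[CH:3][C@@H:4]2[C:5](=O)[O:2][C@H:7]1C[C@]2(C)SC` is a six-membered carbocycle spanned by a lactone bridge. That bridge runs from C4 through C5, which holds the carbonyl oxygen, and through O2 to C7.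

The step drawn here, read from left to right, is a retro-Diels-Alder loss of carbon dioxide from the bicyclic adduct of a 2-pyrone and an alkene.

Two molecules stand on the product side. One, `COC(=O)[C:6]1=[CH:7]C[C@](C)(SC)[CH:4]=[CH:3]1`, is a cyclohexadiene, a six-membered carbocycle with two double bonds. The other, `O=[C:5]=[O:2]`, is carbon dioxide, built from C5, O2 and the carbonyl oxygen of the bridge. C4-C5 breaks and C7-O2 breaks, and these two cuts free the bridge from the ring. Within the departing unit, O2-C5 rises to a double bond. In the ring, C4-C3 rises to a double bond, C6-C7 rises to a double bond, and C3-C6 drops to a single bond. The ester group now sits on a carbon double-bonded to C7, and the carbon with the sulfur now stands next to the double bond at C4.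

By reaction energy is meant the difference between the separate, relaxed molecules of the two sides; the two levels differ in how the energy is computed, not in the structures: the geometries are those of B3LYP-D3(BJ)/def2-SVP; the energies are electronic, in the gas phase.

For this step the calculation gives a reaction energy of -5.4 kcal/mol at B3LYP-D3(BJ)/def2-SVP and of -11.6 kcal/mol at B3LYP-D3(BJ)/def2-TZVP: the reaction energy shifts by -6.2 kcal/mol.

Over 384 counted steps of this class, the median shift is -6.7 kcal/mol and eight of ten fall between -7.5 kcal/mol and -6.2 kcal/mol; this step is among those counted and lies at the upper end of that span.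

Given a further step of the class, take 6.7 kcal/mol off the value at B3LYP-D3(BJ)/def2-SVP, and the result estimates that step's reaction energy at B3LYP-D3(BJ)/def2-TZVP; 0.8 kcal/mol is the margin, that span's farthest reach from its median; that margin is on the change of level alone.

Worked on this step, -5.4 kcal/mol less 6.7 kcal/mol makes -12.1 kcal/mol; the calculation at B3LYP-D3(BJ)/def2-TZVP has -11.6 kcal/mol; the two values lie 0.5 kcal/mol apart, inside the margin.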